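We begin at the reactant end of the path, where every bond is still as drawn: `Clc1ccc([CH:3]=[N+:6]=[N-:5])cc1.C/[CH:7]=[CH:2]\C=O>>C[C@@H:7]1[C@H:3](c2ccc(Cl)cc2)[N:6]=[N:5][C@@H:2]1C=O`. On the left stands the diazo compound `Clc1ccc([CH:3]=[N+:6]=[N-:5])cc1`. C3 carries the chlorophenyl ring and a hydrogen, and it is bonded to N6, which is bonded to the terminal N5; N6 bears the formal positive charge and N5 the formal negative one. On the right stands `C/[CH:7]=[CH:2]\C=O`. C7 carries the methyl group, C2 carries the aldehyde group, and the double bond C7-C2 joins them. As drawn, from left to right, this step is a 1,3-dipolar cycloaddition of a diazo compound to an alkene.

Now we write down the other side of the arrow, `C[C@@H:7]1[C@H:3](c2ccc(Cl)cc2)[N:6]=[N:5][C@@H:2]1C=O`. Reading around its ring, we go from C3 to N6, to N5, to C2, to C7 and back to C3: a five-membered ring. Two bonds form, C3-C7 and N5-C2. C3-N6 drops to a single bond. C7-C2 drops to a single bond.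

The board gives us the atoms; the path we take from the calculation, and we fix its terms now. The setting, unless another is named: electronic energy, B3LYP-D3(BJ)/def2-SVP, the gas phase, with a barrier measured from the complex of the two partners. By bond order is meant the Wiberg bond order in the IAO basis, by charge the IAO charge.

Where does the transition state lie? The transition state comes at 39% of the stretch of the path in which the bonds change. Our eyes go to C3 and C7, and to N5 and C2. 39% of the way along the stretch of the path in which the bonds change, the electronic energy at B3LYP-D3(BJ)/def2-SVP in the gas phase lies 14.8 kcal/mol above the complex of the two partners; C3-C7 measures 2.13 Å (bond order 0.42), N5-C2 measures 2.37 Å (0.24). The climb comes out as a barrier of 14.8 kcal/mol at B3LYP-D3(BJ)/def2-SVP in the gas phase, in electronic energy, above the complex of the two partners. Beside it we write a barrier of 16.8 kcal/mol at ωB97M-V/def2-TZVP//B3LYP-D3(BJ)/def2-SVP in the gas phase, in electronic energy, above the complex of the two partners.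

At the transition state the reacting atoms form a ring of five atoms. The arrangement there is s-cis: the carbonyl group on C2 has its oxygen on the same side of its bond to C2 as the double bond C7-C2.

Is this transition state early or late? Early or late is judged here by the bond orders: on average the two forming bonds have come 34% of their way at the transition state (early under 40%, late over 60%), which makes it early; the place on the way, in per cent of the stretch, is a second measure. Which of the two new bonds has come further at that point? At the transition state, N5-C2 is less advanced than C3-C7.

Do the two bonds change together or one after the other? Along the path C3-C7 changes before N5-C2. We mark a midpoint for each of them on the board. C3-C7 is half changed at 42% of the stretch of the path in which the bonds change, and N5-C2 is half changed at 63% of that stretch. Along the path the bonds change in one stage.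

We go on along the path and look once more at C3 and C7, and at N5 and C2. 97% of the way along the stretch of the path in which the bonds change, the electronic energy at B3LYP-D3(BJ)/def2-SVP in the gas phase lies 10.9 kcal/mol below the complex of the two partners; C3-C7 measures 1.58 Å (bond order 0.94), N5-C2 measures 1.65 Å (0.86). The path goes on beyond the point at 97% of that stretch: the energy there is still 3.7 kcal/mol above the minimum at the product end of the path. For the whole step we write down a reaction energy of -14.6 kcal/mol at B3LYP-D3(BJ)/def2-SVP in the gas phase, in electronic energy, between the minima at the two ends of the path. B3LYP-D3(BJ)/def2-SVP puts this step's reaction energy too high: on the same geometries ωB97M-V/def2-TZVP gives -24.4 kcal/mol.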